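The forecaster had before it the two drawn molecules, the list of bonds that change, and the level and medium at which the answer was wanted; it had no geometry, no energy and no bond order from the calculation. The drawing is `C1CC1[N+:9](=[CH2:3])[O-:7].C[C:6]#[CH:4]>>C[C:6]1=[CH:4][CH2:3][N:9](C2CC2)[O:7]1`. In the naming used below, partner A is `[CH2:3]=[N+:9]([O-:7])C1CC1`, which bears C3, O7 and N9, and partner B is `[CH:4]#[C:6]C`, which bears C4 and C6. As drawn, C3 is a methylene carbon doubly bonded to the positively charged N9, which carries the negatively charged O7 and a cyclopropyl group. C4 is the terminal carbon of the triple bond and C6 bears the methyl group. C3-C4 forms and O7-C6 forms, so a ring of five atoms closes in `CC1=CCN(C2CC2)O1`.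

The forecaster reasoned that both new bonds would be made in one kinetic event. It thought that the cyclopropyl group would be a spectator. For the barrier, the forecaster argued that an alkyne without activating groups should give a moderate electronic cost, and that joining two molecules into one should add an entropic penalty to the free energy. For the geometry, the forecaster mistook the methylene carbon for the nucleophilic end, which in a nitrone is the oxygen, and judged the terminal alkyne carbon the more accessible and electrophilic site. The carbon-carbon contact was therefore expected to be the tighter of the two, and the carbon-oxygen contact was expected to be the longer one. Finally, the forecaster reasoned that trading pi bonds for two sigma bonds should release much energy, so that the saddle point should look like the reactants.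

The geometry comes first. The optimised saddle point has a single imaginary frequency of 429i cm-1, and the path runs in one stage. At the carbon-carbon contact the structure shows a C3-C4 distance of 2.13 Å at the transition state, to be set beside a C3-C4 distance of 1.51 Å at the product end of the path. The blind forecast of 2.20 Å for C3-C4 at the transition state is 0.07 Å longer than the calculated value and counts as a hit. The carbon-oxygen contact stands at an O7-C6 distance of 2.20 Å, and the ring in its final form has an O7-C6 distance of 1.37 Å at the product end of the path. On this second distance, the blind forecast of 2.35 Å for O7-C6 at the transition state is 0.15 Å longer than the calculated value and counts as a hit.

How far the bonding has come needs a definition: charges are IAO charges and bond orders are Wiberg bond orders in the IAO basis, at B3LYP-D3(BJ)/def2-SVP. By that measure C3-C4 has made 37% of its change in bond order at the transition state, and O7-C6 has made 26% of its change in bond order. For the pair, on average the two forming bonds stand at 32% of their change in bond order. The bonds that are already present in the partners appear as C3-N9 with a bond order of 1.38, C4-C6 with a bond order of 2.49 and N9-O7 with a bond order of 1.23. As to where the saddle point lies along the path, the blind forecast that the transition state would be early holds: the saddle point is early.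

The energies remain, and a convention is needed for them: unless something else is named, an energy here is a free energy (low modes after Grimme, 1 M) at ωB97M-V/def2-TZVP on geometries from B3LYP-D3(BJ)/def2-SVP in the gas phase, and a barrier is counted from the separated molecules. The ring closure comes with a reaction energy in free energy (low modes after Grimme, 1 M) between the separate, relaxed molecules of the two sides at ωB97M-V/def2-TZVP//B3LYP-D3(BJ)/def2-SVP in the gas phase that comes to -37.8 kcal/mol. A decomposition of the electronic barrier is available as well: the 12.4 kcal/mol of electronic energy to distort partner A, the 9.9 kcal/mol of electronic energy to distort partner B and the electronic interaction energy of -13.0 kcal/mol between them add up to the barrier of 9.3 kcal/mol in electronic energy above the separated molecules at B3LYP-D3(BJ)/def2-SVP in the gas phase. The quantity that was asked for is the free energy of activation, for which the calculation gives a barrier of 24.7 kcal/mol in free energy (low modes after Grimme, 1 M) above the separated molecules at ωB97M-V/def2-TZVP//B3LYP-D3(BJ)/def2-SVP in the gas phase. The blind forecast of 27.0 kcal/mol for the barrier in free energy (low modes after Grimme, 1 M) above the separated molecules at ωB97M-V/def2-TZVP//B3LYP-D3(BJ)/def2-SVP in the gas phase lies 2.3 kcal/mol over the calculated value.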